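What does the step `[H]/N=[CH:9]/[C:5](C)=[CH:2]/C>>C[CH2:2][C:5](C)=[C:9]=N` do to its atoms, and how far and which way is its barrier corrected?

As drawn, C9 bears H9 and a double bond to a nitrogen that carries one hydrogen; its neighbour C5 bears a methyl group and a double bond to C2, and C2 bears one hydrogen and a methyl group. In this step, as in every member of its class, a carbon-hydrogen bond forms, a carbon-hydrogen bond breaks, a carbon-carbon single bond becomes a double bond and a carbon-carbon double bond becomes a single bond; the members are steps that start from one molecule, all from a public data set and recomputed here. In the steps of one class the same bonds change and the same ones share an atom; the members have at most 8 non-hydrogen atoms.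

The reactant `[H]/N=[CH:9]/[C:5](C)=[CH:2]/C` is an open-chain unsaturated imine: the nitrogen, C9, C5 and C2 make a chain of alternating double and single bonds. The carbon that takes up H9 is C2, and C5 lies between it and C9. The C9-H9 bond breaks and the C2-H9 bond forms in the same step. At the saddle point C2, C5, C9 and H9 form a ring of four atoms. C5-C9 rises to a double bond and C5-C2 drops to a single bond. The product `C[CH2:2][C:5](C)=[C:9]=N` is a ketenimine: C9 bears no hydrogen and stands between two double bonds, one to C5 and one to the nitrogen, and C2 is a methylene carbon bearing the former H9 and one further hydrogen beside its methyl group.

Both barriers count from the minimum at the reactant end of the path, at B3LYP-D3(BJ)/def2-SVP, with geometries and harmonic frequencies of that level, as an ideal gas at 298.15 K and 1 atm; in this class one molecule passes through the saddle point. Three terms lead from the electronic barrier to the free energy of activation: zero-point energy, thermal enthalpy, and minus the temperature times the entropy, each as a change. A correction of -4.6 kcal/mol leads from this step's barrier of 75.0 kcal/mol in electronic energy to 70.4 kcal/mol in free energy. A lone molecule gives up neither its translation nor much of its rotation on the way up, so the entropy term stays small: -0.1 kcal/mol. 194 of this class's steps give a median correction of -3.8 kcal/mol; their middle four fifths span -4.5 kcal/mol to -2.9 kcal/mol; the step told here lies under that range. On a further step of the class take 3.8 kcal/mol off the electronic barrier and keep a margin of 0.9 kcal/mol: that held in at least four of five counted steps. 75.0 kcal/mol less 3.8 kcal/mol leaves 71.2 kcal/mol; computed: 70.4 kcal/mol; the gap, 0.8 kcal/mol, lies inside the margin; the margin is the longer of that range's two sides from the median, so a step beyond the end nearer the median can still lie inside it.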